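The question is how high the barrier of the step `C[C:1]1=[C:3](C2CCCC2)[CH2:7]O[CH2:8]1>>C[c:1]1[c:3](C2CCCC2)[cH:7]o[cH:8]1.[H][H]` lies and what its transition state looks like. The forecaster could see the structures, the bonds that change, the level and the medium; it could see no number of the calculation. The step drawn here, read from left to right, is a loss of dihydrogen from a five-membered ring (a 1,4-elimination across the ring).

In the reactant `C[C:1]1=[C:3](C2CCCC2)[CH2:7]O[CH2:8]1`, C7 and C8 flank the ring oxygen, and each carries one of the leaving hydrogens, H7 on C7 and H8 on C8. C1 bears the methyl group, C3 bears the cyclopentyl ring, and C3-C1 is the drawn double bond. The products are `C[c:1]1[cH:8]o[cH:7][c:3]1C1CCCC1` and `[H][H]`. H7-H8 forms, while H7-C7 and C8-H8 break. As drawn, C3-C1 drops to a single bond, and C7-C3 and C1-C8 each rise to a double bond.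

The forecaster reasoned that two strong carbon-hydrogen bonds must break in one event. It reasoned that the link between the two hydrogens would still be long and weak at the transition state, and it concluded that the intrinsic barrier should be large. The forecaster thought that the furan ring and a stable departing diatomic would give a driving force. That pull should shift the transition state somewhat toward the reactant side. The forecaster argued that the two hydrogens would have to come together across the ring, so that the carbon-hydrogen bonds should already be appreciably stretched. The forecaster expected the methyl and cyclopentyl groups to lower the barrier modestly and to leave its character unchanged. The forecaster judged the environments of C7 and C8 to be nearly equivalent, and it expected H7-C7 and C8-H8 to stretch nearly alike. The forecaster concluded that the barrier and the two stretched lengths could each be given one figure, and it judged that the transition state would be central.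

Now the calculation, and the energy first. Barriers are counted from the reactant at its lowest located minimum; unless something else is named they are given in electronic energy with zero-point energy, in the gas phase, at ωB97M-V/def2-TZVP//B3LYP-D3(BJ)/def2-SVP. For the step as drawn the calculation gives a barrier of 50.1 kcal/mol in electronic energy with zero-point energy above the reactant at its lowest located minimum at ωB97M-V/def2-TZVP//B3LYP-D3(BJ)/def2-SVP in the gas phase. The blind forecast of 48.0 kcal/mol for the barrier in electronic energy with zero-point energy above the reactant at its lowest located minimum at ωB97M-V/def2-TZVP//B3LYP-D3(BJ)/def2-SVP in the gas phase was 2.1 kcal/mol too low. Across the whole step the calculation has a reaction energy in electronic energy with zero-point energy between the separate, relaxed molecules of the two sides at ωB97M-V/def2-TZVP//B3LYP-D3(BJ)/def2-SVP in the gas phase that comes to 7.9 kcal/mol. By this measure and at this level the step is uphill, so the forecaster's guess of a driving force does not hold here.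

The second part of the question concerns the bonds, and here charges are IAO charges and bond orders are Wiberg bond orders in the IAO basis, at B3LYP-D3(BJ)/def2-SVP. The lengths come before the orders. The optimised reactant has H7-C7 at 1.11 Å at the reactant end of the path, and the saddle point has H7-C7 at 1.52 Å at the transition state. The forecast of 1.45 Å for H7-C7 was 0.07 Å too short, which counts as a hit. On the other side of the oxygen the optimised structures run from C8-H8 at 1.11 Å at the reactant end of the path to C8-H8 at 1.52 Å at the transition state. The forecast of 1.45 Å for C8-H8 was 0.07 Å too short, which counts as a hit. Between the departing hydrogens the saddle point has H7-H8 at 1.05 Å, and the path ends with H7-H8 at 0.76 Å at the product end of the path.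

The bond orders of these three bonds at the saddle point come to an H7-C7 bond order of 0.46 at the transition state, a C8-H8 bond order of 0.46 and an H7-H8 bond order of 0.43. Around the ring carbons the same structure carries a C7-C3 bond order of 1.22, a C1-C8 bond order of 1.22 and a C3-C1 bond order of 1.55. The charge picture starts with the hydrogens, where H7 goes from 0.12 e on H7 at the reactant end of the path to -0.01 e on H7 at the transition state. Its partner goes from 0.11 e on H8 at the reactant end of the path to -0.01 e on H8 at the transition state. The ring carbon that gives up H7 goes from -0.03 e on C7 at the reactant end of the path to 0.00 e on C7 at the transition state, and its counterpart goes from -0.03 e on C8 at the reactant end of the path to 0.00 e on C8 at the transition state.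

How far has each bond come? H7-C7 stands at 51% of its change in bond order, and C8-H8 stands at 51% of its change in bond order. C8-H8 and H7-C7 are about equally far along at the transition state, and along the path C8-H8 and H7-C7 change together. H7-H8 stands at 43% of its change in bond order at the transition state. The path has a single stage. On average the three forming and breaking bonds stand at 48% of their change in bond order at the transition state. The blind forecast that the transition state would be central holds: this is a central transition state.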